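Student: How much does the barrier of this step depend on the level of theory?

Tutor: Start with the bonds, as `Cl/[CH:3]=[CH:8]/[CH:6]=[CH2:2].Fc1ccc(C[CH:9]=[O:5])cc1>>Fc1ccc(C[C@@H:9]2[CH2:2][CH:6]=[CH:8][C@H:3](Cl)[O:5]2)cc1` draws them. Two bonds have to be made. C2-C9 forms between the methylene end of `[CH2:2]=[CH:6]/[CH:8]=[CH:3]/Cl` and the carbonyl carbon of `[O:5]=[CH:9]Cc1ccc(F)cc1`, and C3-O5 forms between the carbon that bears chlorine and the carbonyl oxygen. No pair of bonded atoms comes apart in the drawing. C9-O5 drops to a single bond, C2-C6 drops to a single bond, C8-C3 drops to a single bond, and C6-C8 rises to a double bond. The new ring of `Fc1ccc(C[C@@H:9]2[CH2:2][CH:6]=[CH:8][C@H:3](Cl)[O:5]2)cc1` holds six atoms: O5, C3, C8, C6, C2 and C9, with chlorine on C3 and the fluorine-bearing benzyl group on C9.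

The step drawn here, read from left to right, is a hetero-Diels-Alder reaction of a diene with a heterodienophile.

At the saddle point the reacting atoms form a ring of six atoms, and the shape is endo. The saddle point and the minima on both sides were optimised at B3LYP-D3(BJ)/def2-SVP, in gas phase; every other level here is a single point on those geometries.

That leaves three questions open. How high is the barrier at the geometry's own level? What does a change of basis set do to it, with the functional kept? And what does a change of functional do?

For all that comes now, energies are given in electronic energy at B3LYP-D3(BJ)/def2-SVP in the gas phase and a barrier is counted from the separated molecules, unless something else is named.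

Take the shifts before the barriers. One single point keeps the functional and uses the basis set of B3LYP-D3(BJ)/6-31G(d). In the calculation, going from B3LYP-D3(BJ)/def2-SVP to B3LYP-D3(BJ)/6-31G(d)//B3LYP-D3(BJ)/def2-SVP, in electronic energy in the gas phase, moves the barrier, counted from the separated molecules, by 0.1 kcal/mol: the two values count as about the same. Another single point also keeps the functional and uses the basis set of B3LYP-D3(BJ)/def2-TZVP. Here, going from B3LYP-D3(BJ)/def2-SVP to B3LYP-D3(BJ)/def2-TZVP//B3LYP-D3(BJ)/def2-SVP, in electronic energy in the gas phase, raises the barrier, counted from the separated molecules, by 5.2 kcal/mol. The third stays on that basis set and changes the functional. For this one, going from B3LYP-D3(BJ)/def2-SVP to M06-2X/def2-TZVP//B3LYP-D3(BJ)/def2-SVP, in electronic energy in the gas phase, raises the barrier, counted from the separated molecules, by 7.3 kcal/mol.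

Now the barriers themselves, in the same order of levels. The row opens with a barrier that comes to 15.6 kcal/mol in electronic energy above the separated molecules at B3LYP-D3(BJ)/def2-SVP in the gas phase. Next comes a barrier that comes to 15.7 kcal/mol in electronic energy above the separated molecules at B3LYP-D3(BJ)/6-31G(d)//B3LYP-D3(BJ)/def2-SVP in the gas phase. The calculation then has a barrier that comes to 20.8 kcal/mol in electronic energy above the separated molecules at B3LYP-D3(BJ)/def2-TZVP//B3LYP-D3(BJ)/def2-SVP in the gas phase. The row closes with a barrier that comes to 22.9 kcal/mol in electronic energy above the separated molecules at M06-2X/def2-TZVP//B3LYP-D3(BJ)/def2-SVP in the gas phase.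

And the energy between the two sides of the reaction, level by level?

The calculation opens here with a reaction energy that comes to -31.9 kcal/mol in electronic energy between the separate, relaxed molecules of the two sides at B3LYP-D3(BJ)/def2-SVP in the gas phase. Next stands a reaction energy that comes to -32.1 kcal/mol in electronic energy between the separate, relaxed molecules of the two sides at B3LYP-D3(BJ)/6-31G(d)//B3LYP-D3(BJ)/def2-SVP in the gas phase. Then comes a reaction energy that comes to -24.2 kcal/mol in electronic energy between the separate, relaxed molecules of the two sides at B3LYP-D3(BJ)/def2-TZVP//B3LYP-D3(BJ)/def2-SVP in the gas phase. The last entry is a reaction energy that comes to -31.1 kcal/mol in electronic energy between the separate, relaxed molecules of the two sides at M06-2X/def2-TZVP//B3LYP-D3(BJ)/def2-SVP in the gas phase.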